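Two molecules as drawn: `CCOC(=O)/[CH:8]=[CH:9]\[CH2:3][O:7][C:2]#[N:4]` for the ethoxycarbonyl member and `CC(C)O/[CH:8]=[CH:9]\[CH2:3][O:7][C:2]#[N:4]` for the isopropoxy member. Both have a methylene carbon C3 that holds O7, and O7 carries the cyano group, C2 and N4. C3 is bonded to the alkene carbon C9, and the alkene runs on to C8, which bears the group that varies. In the first molecule the ethoxycarbonyl group sits on C8 through its carbonyl carbon; in the second the isopropoxy group sits there through its oxygen. The step as drawn for the ester: `CCOC(=O)/[CH:8]=[CH:9]\[CH2:3][O:7][C:2]#[N:4]>>CCOC(=O)[C@H:8]([CH:9]=[CH2:3])[N:4]=[C:2]=[O:7]`. N4-C8 forms and O7-C3 breaks, and the reacting atoms make a ring of six atoms at the transition state. Along the way C3-C9 and C2-O7 rise to double bonds, C9-C8 drops to a single bond and C2-N4 drops from a triple to a double bond. Worth keeping in mind: the one change sits directly on C8, an atom that gains a bond.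

The forecaster reasoned that the carbon-oxygen bond at C3 would break ahead of the new nitrogen-carbon bond. It pictured C3, C9 and C8 taking on allyl-cation character, and it pictured anionic character on the cyanate part. The forecaster argued that the isopropoxy oxygen on C8 would give lone-pair density to that positive charge. The forecaster expected the ester on C8 to pull electron density out of the same fragment, and it reasoned that conjugation with the alkene would lower the starting point of that member as well. The forecaster concluded that the isopropoxy member would have the lower barrier, and it guessed a figure for the gap between the two.

The level is ωB97M-V/def2-TZVP//B3LYP-D3(BJ)/def2-SVP in the gas phase, the energies are given in electronic energy and a barrier is counted from the reactant at its lowest located minimum, unless something else is named. The blind forecast that the isopropoxy member would have the lower barrier holds: the barrier in electronic energy above the reactant at its lowest located minimum at ωB97M-V/def2-TZVP//B3LYP-D3(BJ)/def2-SVP in the gas phase for the isopropoxy member, 13.1 kcal/mol, is lower than that for the ethoxycarbonyl member, 20.4 kcal/mol. As for the size of the gap, the blind forecast of 6.0 kcal/mol for the gap by which the isopropoxy member would lie below the other, both barriers taken in electronic energy above the reactant at its lowest located minimum at ωB97M-V/def2-TZVP//B3LYP-D3(BJ)/def2-SVP in the gas phase, came out 1.3 kcal/mol too small, which counts as a hit. Set side by side, the barrier in electronic energy above the reactant at its lowest located minimum at ωB97M-V/def2-TZVP//B3LYP-D3(BJ)/def2-SVP in the gas phase of the ethoxycarbonyl member lies 7.3 kcal/mol above that of the isopropoxy member. For a second look at the two barriers, the barrier in electronic energy above the reactant at its lowest located minimum at B3LYP-D3(BJ)/def2-SVP in the gas phase for the ethoxycarbonyl member, 16.1 kcal/mol, is higher than that for the isopropoxy member, 9.3 kcal/mol.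

Now the two transition states, one bond at a time. Bond orders are Wiberg bond orders in the IAO basis, at B3LYP-D3(BJ)/def2-SVP. The bond to ask about at this point is N4-C8, the one that forms at the carbon bearing the group. The share of its change in bond order that N4-C8 has made at the transition state of the isopropoxy member, 9%, is smaller than that at the transition state of the ethoxycarbonyl member, 19%. For O7-C3, the bond that breaks at C3, the share of its change in bond order that O7-C3 has made at the transition state of the isopropoxy member, 59%, and that at the transition state of the ethoxycarbonyl member, 61%, are about the same. Within each member the two bonds can be set against each other: O7-C3 is further along than N4-C8 at the transition state of the ethoxycarbonyl member, and at the transition state of the isopropoxy member, N4-C8 is less advanced than O7-C3. Next comes the pair of bonds as a whole: the mean share of their change in bond order that the two forming and breaking bonds have made at the transition state of the isopropoxy member, 34%, is smaller than that at the transition state of the ethoxycarbonyl member, 40%. On how evenly the two bonds change, the synchronicity at the transition state of the isopropoxy member, 0.26, is smaller than that at the transition state of the ethoxycarbonyl member, 0.47. The transition state is early in both members. For the end of the step, the reaction energy in electronic energy between the reactant and the product, each at its lowest located minimum at ωB97M-V/def2-TZVP//B3LYP-D3(BJ)/def2-SVP in the gas phase for the isopropoxy member, -23.0 kcal/mol, is higher than that for the ethoxycarbonyl member, -26.9 kcal/mol.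

How does the barrier go with the share of N4-C8 at the transition state?

In this pair the lower barrier in electronic energy above the reactant at its lowest located minimum at ωB97M-V/def2-TZVP//B3LYP-D3(BJ)/def2-SVP in the gas phase goes with the smaller share of its change in bond order that N4-C8 has made at the transition state.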